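`FC(F)(F)[C:9]([CH:2]=[CH2:5])=[CH2:3].O=C[CH:7]=[CH2:8]`

Two new bonds have to be made, C5-C8 and C3-C7. C2-C9 rises to a double bond, while C5-C2, C9-C3 and C8-C7 each drop to a single bond. For the trifluoromethyl member the whole change reads `FC(F)(F)[C:9]([CH:2]=[CH2:5])=[CH2:3].O=C[CH:7]=[CH2:8]>>O=C[C@@H:7]1[CH2:3][C:9](C(F)(F)F)=[CH:2][CH2:5][CH2:8]1`. The partner `[CH2:8]=[CH:7]C=O` is the same in all ten members, and in each the reacting atoms form a ring of six atoms at the transition state. The product `O=C[C@H:7]1[CH2:8][CH2:5][CH:2]=[C:9](C(F)(F)F)[CH2:3]1` holds a ring of six carbons as drawn, with the aldehyde group on C7.

What, then, differs from member to member? Only the group on C9 of the diene. C9 is bonded to C2 and C3 and takes part in neither new bond. C3 stands one bond from C9, and C5 stands two bonds from it. The atom that joins the group to C9 sorts the members as drawn. Carbon does so in the trifluoromethyl, cyclopropyl, ethyl and methyl members, sulfur in the methylsulfonyl member `C=CC(=C)S(C)(=O)=O`, oxygen in the methoxy member `C=CC(=C)OC` and the acetoxy member `C=CC(=C)OC(C)=O`, and a halogen in the fluoro, chloro and bromo members.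

How high are the barriers? Throughout, barriers are counted from the separated molecules; unless something else is named they are given in electronic energy, in the gas phase, at ωB97M-V/def2-TZVP//B3LYP-D3(BJ)/def2-SVP. Start with the groups joined through carbon, where the calculation finds that the barrier in electronic energy above the separated molecules at ωB97M-V/def2-TZVP//B3LYP-D3(BJ)/def2-SVP in the gas phase for the trifluoromethyl member, 15.6 kcal/mol, and that for the cyclopropyl member, 16.0 kcal/mol, are about the same. Beside these two stand the remaining carbon groups: the barrier in electronic energy above the separated molecules at ωB97M-V/def2-TZVP//B3LYP-D3(BJ)/def2-SVP in the gas phase for the ethyl member, 16.0 kcal/mol, and that for the methyl member, 16.5 kcal/mol, are about the same. The one sulfur group comes next, and in the computed set the lowest barrier in electronic energy above the separated molecules at ωB97M-V/def2-TZVP//B3LYP-D3(BJ)/def2-SVP in the gas phase in the series is 13.8 kcal/mol, for the methylsulfonyl member. The acetoxy member can be set beside a halogen member: the barrier in electronic energy above the separated molecules at ωB97M-V/def2-TZVP//B3LYP-D3(BJ)/def2-SVP in the gas phase for the fluoro member, 18.2 kcal/mol, is higher than that for the acetoxy member, 15.3 kcal/mol. The methoxy member gets the same treatment, with the barrier in electronic energy above the separated molecules at ωB97M-V/def2-TZVP//B3LYP-D3(BJ)/def2-SVP in the gas phase for the methoxy member, 18.9 kcal/mol, is higher than that for the bromo member, 17.3 kcal/mol. That leaves one member, for which the calculation arrives at a barrier of 17.4 kcal/mol in electronic energy above the separated molecules at ωB97M-V/def2-TZVP//B3LYP-D3(BJ)/def2-SVP in the gas phase for the chloro member.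

Now the transition states themselves. By bond order is meant the Wiberg bond order in the IAO basis, by charge the IAO charge, at B3LYP-D3(BJ)/def2-SVP. Where on the path do they stand, and which of the two new bonds has come further? The transition state is early in all ten members, and at the transition state of the methylsulfonyl member, C5-C8 is further along than C3-C7. For that same sulfur group, the two forming bonds have made 33% of their change in bond order on average at the transition state of the methylsulfonyl member.

C3 is the reacting end next to C9. The next quantity to read is its charge, member by member. Among the carbon groups, the optimised structures have C3 with a charge of -0.25 e at the transition state of the trifluoromethyl member, C3 with a charge of -0.27 e at the transition state of the cyclopropyl member and C3 with a charge of -0.26 e at the transition state of the ethyl member. The list goes on with C3 with a charge of -0.26 e at the transition state of the methyl member and C3 with a charge of -0.24 e at the transition state of the methylsulfonyl member. With oxygen on C9, the calculation places C3 with a charge of -0.34 e at the transition state of the methoxy member and C3 with a charge of -0.29 e at the transition state of the acetoxy member. The halogen members have C3 with a charge of -0.28 e at the transition state of the chloro member, C3 with a charge of -0.27 e at the transition state of the bromo member and C3 with a charge of -0.32 e at the transition state of the fluoro member.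

Does the charge on C3 go along with the barrier here?

Among the ten members, in nineteen of the twenty pairs that differ in both, the lower barrier in electronic energy above the separated molecules at ωB97M-V/def2-TZVP//B3LYP-D3(BJ)/def2-SVP in the gas phase goes with the less negative charge on C3 at the transition state, in the other one with the more negative; in ten further pairs the barrier differs though that charge does not.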